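`O=C1CC[N+:5](=[CH2:9])[N-:6]1.COC(=O)[CH:1]=[CH2:7]>>COC(=O)[C@H:1]1[N:6]2C(=O)CC[N:5]2[CH2:9][CH2:7]1`

`O=C1CC[N+:5](=[CH2:9])[N-:6]1.COC[CH:1]=[CH2:7]>>COC[C@@H:1]1[N:6]2C(=O)CC[N:5]2[CH2:9][CH2:7]1`

The pair shown is made of two reactions of a single class: from left to right as drawn, a 1,3-dipolar cycloaddition of an azomethine imine to an alkene each time.

One group separates the two reactions: on C1, the methoxycarbonyl member carries a methoxycarbonyl group and the methoxymethyl member a methoxymethyl group. The left-hand side of each reaction holds two separate molecules. The first is common to both members: a five-membered ring with two adjacent nitrogen atoms and a ring carbonyl group. In it, N5 bears a positive formal charge and is double-bonded to the methylene carbon C9, while N6 bears a negative formal charge. The second is a terminal alkene with the methylene end C7 and the substituted carbon C1. The right-hand side of each reaction holds one molecule, made of two five-membered rings that share a nitrogen-nitrogen bond. The bonds C9-C7 and N6-C1 are new on that side. C9-N5 drops to a single bond, C7-C1 drops to a single bond, and the formal charges on N5 and N6 are gone. On both sides the changed group is bonded directly to C1, one of the atoms whose bonds change: through its carbonyl carbon in the methoxycarbonyl member, through its methylene carbon in the methoxymethyl member.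

Neither the level nor the medium changes: each number is a reaction energy at B3LYP-D3(BJ)/def2-SVP in the gas phase; lower means further towards the negative; at 1.0 kcal/mol or less apart, two reaction energies are too close to call; the four numbers rest on the structures optimised at B3LYP-D3(BJ)/def2-SVP, on which the harmonic frequencies are computed at the same level; a reaction energy is, for both members, the difference between the separate, relaxed molecules of the two sides, left-hand side subtracted from right-hand side; each free energy is that of ideal gases at 1 atm and 298.15 K; where two molecules become one, the free motion of two is traded for vibration in one, and the entropy so lost puts the reaction energy in free energy above the electronic one.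

Taken in electronic energy, the reaction energy is -41.8 kcal/mol in the methoxycarbonyl member's case and -47.5 kcal/mol in the methoxymethyl member's; the difference comes to 5.7 kcal/mol, and the lower value belongs to the methoxymethyl member.

The methoxycarbonyl member has a reaction energy of -22.8 kcal/mol in free energy, the methoxymethyl member one of -28.0 kcal/mol: a difference of 5.2 kcal/mol, and the methoxymethyl member lies lower.

Subtracting the methoxycarbonyl member's reaction energy from the methoxymethyl member's gives the energy of a formal exchange: the methoxymethyl member's reaction forwards, the methoxycarbonyl member's backwards.

The shifts from electronic energy to free energy are +19.0 kcal/mol (the methoxycarbonyl member) and +19.5 kcal/mol (the methoxymethyl member): the difference goes from -5.7 kcal/mol to -5.2 kcal/mol, a change of 0.5 kcal/mol.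

In this class, where 113 pairs of 146 reactions are counted, signs aside, the median is 18.5 kcal/mol for a reaction energy's shift and 0.6 kcal/mol for a difference's change, and 1.0 kcal/mol bounds the change in eight pairs out of ten; ranking is possible in electronic energy for 82 pairs: in free energy the ranking comes out the same in 72, opposite in none, too close to call in 10; this pair is part of that count.

In the case of one more pair from this class, take the difference in free energy to be its value in electronic energy: within 1.0 kcal/mol of that value eight times out of ten; of the 82 ranked pairs the ranking survives in 72; single reaction energies are shifted at least twice as much, 18.5 kcal/mol against 0.6 kcal/mol in the median; agreement between the two settings is counted; the accuracy of the harmonic treatment is a separate matter.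

The rule, applied to this pair, misses by 0.5 kcal/mol, within the 1.0 kcal/mol allowed; the ranking is the same both times: the methoxymethyl member lies lower in electronic energy and in free energy.

How often such an estimate holds was counted on some computed cases of the class; for further cases it may hold less often.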